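The forecaster thought first of an amine adding across a nitrogen-nitrogen double bond, with a methyl group moving over. I want to follow that thought before I look at anything computed.

I start with the drawing. The whole step is `[H]/N=C/[N:7]=[N:1]/[H].C[N:3](C)[CH3:8]>>[H]/N=C/[N:7]([NH:1][N:3](C)C)[CH3:8]`. To fix the names, partner A is `C[N:3](C)[CH3:8]`, which bears N3 and C8, and partner B is `[H]/N=C/[N:7]=[N:1]/[H]`, which bears N1 and N7. I read off the bonds. N3-N1 forms. C8-N7 forms. C8-N3 breaks. The reacting atoms N3, C8, N7 and N1 close a ring of four at the transition state. That much is on the page.

Now the forecaster's reasoning. The forecaster reasoned that a methyl group passing through a ring this small could not line up straight between the nitrogen it leaves and the nitrogen it joins. It reasoned that the amine nitrogen would attack the terminal azo nitrogen ahead of everything else, so that positive charge would build on the amine nitrogen and negative charge on the other azo nitrogen. That negative charge was expected to pull the methyl group across afterwards. The forecaster pictured the new nitrogen-nitrogen bond as largely made at the saddle point, though still stretched beyond an ordinary single bond. The new carbon-nitrogen contact was expected to be still long there, with the methyl carbon in mid-flight. The forecaster concluded that the transition state would come late, because bond formation and heavy-atom reorganisation should have gone a long way by then. For the barrier, the forecaster argued from the awkward methyl transfer, the separation of charge and the loss of azo conjugation, and it expected a very high value.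

I move to the computed geometry and take the methyl carbon's new contact. The optimised saddle point has a C8-N7 distance of 2.26 Å at the transition state. On this contact, the forecast of 2.25 Å for C8-N7 was 0.01 Å too short, which counts as a hit.

Next the nitrogen-nitrogen bond. I find an N3-N1 distance of 1.43 Å, and the path ends with an N3-N1 distance of 1.46 Å at the product end of the path. The blind forecast of 1.75 Å for N3-N1 at the transition state was 0.32 Å too long.

The old bond of the methyl carbon is left. It starts with a C8-N3 distance of 1.46 Å at the reactant end of the path and shows a C8-N3 distance of 2.09 Å at the transition state.

How far has each bond come? I need a convention before I answer: the bond orders are of Wiberg's kind, in the IAO basis and the charges are IAO charges, at B3LYP-D3(BJ)/def2-SVP. With that settled, N3-N1 stands at 102% of its change in bond order at the transition state. For the other two, C8-N7 stands at 39% of its change in bond order, and C8-N3 stands at 58% of its change in bond order. I also note that on average the three forming and breaking bonds stand at 66% of their change in bond order. As to where the saddle point lies on the path, the blind forecast that the transition state would be late holds: the saddle point is late.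

What moves in the imaginary mode? There is a single imaginary frequency of 453i cm-1. Within it, C8-N3 makes up 62% of the stretching of the three forming and breaking bonds in the imaginary mode, and C8-N7 makes up 37% of the stretching of the three forming and breaking bonds in the imaginary mode. For the nitrogen-nitrogen bond, N3-N1 makes up 1% of the stretching of the three forming and breaking bonds in the imaginary mode.

I check the flow of charge between the two molecules. In the calculation, partner A has given up 0.42 e of charge at the transition state.

Only the energy remains, and it needs its own convention: the level is M06-2X/def2-TZVP//B3LYP-D3(BJ)/def2-SVP in the gas phase and the energies are given in electronic energy, unless something else is named; a barrier is counted from the complex of the two partners. What does bending each molecule cost? The 60.7 kcal/mol of electronic energy to distort partner A, the 21.4 kcal/mol of electronic energy to distort partner B and the electronic interaction energy of -23.7 kcal/mol between them add up to the barrier of 58.4 kcal/mol in electronic energy above the separated molecules at B3LYP-D3(BJ)/def2-SVP in the gas phase. The step as a whole has a reaction energy of -4.9 kcal/mol in electronic energy between the minima at the two ends of the path at M06-2X/def2-TZVP//B3LYP-D3(BJ)/def2-SVP in the gas phase. Last comes the height of the climb. The calculation gives a barrier in electronic energy above the complex of the two partners at M06-2X/def2-TZVP//B3LYP-D3(BJ)/def2-SVP in the gas phase that comes to 72.3 kcal/mol. Against that number, the blind forecast of 44.0 kcal/mol for the barrier in electronic energy above the complex of the two partners at M06-2X/def2-TZVP//B3LYP-D3(BJ)/def2-SVP in the gas phase was 28.3 kcal/mol too low.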